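Start with the azide `N#Cc1ccc([N:2]=[N+:4]=[N-:6])cc1`. Its chain of three nitrogens runs N2, N4, N6: N2 carries an aryl ring with a cyano group on it, N4 is the middle atom, and N6 is the terminal nitrogen, with nothing further attached. The alkyne `C1CC1[C:1]#[CH:5]` brings two reacting carbons. C1 carries the cyclopropyl group, and C5 is the terminal carbon with its hydrogen.

What can these two molecules make? The two carbons can be matched to the two ends of the azide in two ways, and that is the fork. On the substituted carbon at terminal nitrogen path, N2-C5 and N6-C1 form, and the product is `N#Cc1ccc(-[n:2]2[cH:5][c:1](C3CC3)[n:6][n:4]2)cc1`. On the substituted carbon at substituted nitrogen path, N2-C1 and N6-C5 form, and the product is `N#Cc1ccc(-[n:2]2[n:4][n:6][cH:5][c:1]2C2CC2)cc1`. Each product has a five-membered ring of three nitrogens and two carbons, and C1-C5, drawn as a triple bond in the alkyne, stands as a ring bond in each. In the second product C1 is bonded to N2, so the cyclopropyl group and the aryl ring stand on neighbouring ring atoms.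

What should the structures alone say about the choice? The forecaster reasoned that the cyano group would pull electron density out of the azide and lower its empty orbital. The cyclopropyl group should release some electron density toward the triple bond. The main interaction was thought to be the one between the alkyne's filled orbital and the azide's empty orbital. The forecaster assumed that the filled orbital would be polarized toward C5, and, mistakenly, that the empty orbital would be concentrated on N2; in an azide the empty orbital is larger on the terminal nitrogen, N6. On the forecaster's mistaken premise, the best orbital match would put C5 against N2. The forecaster argued that the cyclopropyl group on C1 would stay away from the aryl ring on N2 in this arrangement. On the other path the two groups would be forced to lie side by side, and that should twist the aryl ring out of conjugation. The forecaster expected that the substituted carbon at terminal nitrogen path would have the lower barrier, and it thought that a definite gap would separate the two.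

The setting, unless another is named: electronic energy, ωB97M-V/def2-TZVP//B3LYP-D3(BJ)/def2-SVP, the gas phase, with a barrier measured from the separated molecules. As to the ordering of the two barriers, the blind forecast that the substituted carbon at terminal nitrogen path would have the lower barrier does not hold: the barrier in electronic energy above the separated molecules at ωB97M-V/def2-TZVP//B3LYP-D3(BJ)/def2-SVP in the gas phase on the substituted carbon at terminal nitrogen path, 20.0 kcal/mol, is higher than that on the substituted carbon at substituted nitrogen path, 18.8 kcal/mol. The blind forecast of 1.5 kcal/mol for the gap by which the substituted carbon at terminal nitrogen path would lie below the other, both barriers taken in electronic energy above the separated molecules at ωB97M-V/def2-TZVP//B3LYP-D3(BJ)/def2-SVP in the gas phase, came out 2.7 kcal/mol too large. Set side by side, the barrier in electronic energy above the separated molecules at ωB97M-V/def2-TZVP//B3LYP-D3(BJ)/def2-SVP in the gas phase of the substituted carbon at terminal nitrogen path lies 1.2 kcal/mol above that of the substituted carbon at substituted nitrogen path. The substituted carbon at substituted nitrogen path is favoured over the substituted carbon at terminal nitrogen path, of the paths computed.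

How do the two products compare as end points? The reaction energy in electronic energy between the separate, relaxed molecules of the two sides at ωB97M-V/def2-TZVP//B3LYP-D3(BJ)/def2-SVP in the gas phase on the substituted carbon at substituted nitrogen path, -70.7 kcal/mol, and that on the substituted carbon at terminal nitrogen path, -71.6 kcal/mol, are about the same.

What do the transition states look like? On the substituted carbon at substituted nitrogen path the reacting atoms form a ring of five atoms. By bond order is meant the Wiberg bond order in the IAO basis, by charge the IAO charge, at B3LYP-D3(BJ)/def2-SVP. The transition state is early in both paths. The two paths are about the same in the mean share of their change in bond order that the two forming bonds have made and the charge on N6, all at the transition state.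

Where, then, do the two transition states differ? One question is how evenly the two new bonds are being made. The synchronicity at the transition state of the substituted carbon at terminal nitrogen path, 0.95, is larger than that at the transition state of the substituted carbon at substituted nitrogen path, 0.80. N6-C1 and N2-C5 are about equally far along at the transition state of the substituted carbon at terminal nitrogen path.

And the charges on the reacting atoms? The charge on N2 at the transition state of the substituted carbon at terminal nitrogen path, -0.17 e, is more positive than that at the transition state of the substituted carbon at substituted nitrogen path, -0.20 e. The two alkyne carbons carry -0.20 e on C5 at the transition state of the substituted carbon at terminal nitrogen path and -0.02 e on C1. On the rival path they carry 0.02 e on C1 at the transition state of the substituted carbon at substituted nitrogen path and -0.22 e on C5.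

One comparison remains, at the level of the geometries themselves. The barrier in electronic energy above the separated molecules at B3LYP-D3(BJ)/def2-SVP in the gas phase on the substituted carbon at substituted nitrogen path, 12.5 kcal/mol, is lower than that on the substituted carbon at terminal nitrogen path, 14.2 kcal/mol.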